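My two molecules can join in two orientations, so how do I work out which one the calculation points to?

Here is the question to hold on to: which carbon of the double bond ends up bonded to nitrogen, the one with the nitro group or the one with the two methyl groups?

Let us begin with what you can read off the drawings. One molecule is `C[N-:1][N+:8]#[C:2]C(F)(F)F`. It is a chain of three atoms, N1, N8 and C2, with a methyl group on N1 and a trifluoromethyl group on C2. The other is `C[C:5](C)=[CH:7][N+](=O)[O-]`. A double bond joins C5 and C7; C5 carries two methyl groups, and C7 carries a hydrogen and the nitro group.

The two ends of the chain, N1 and C2, each have to take up one end of that double bond, and there are two ways of pairing them. In the nitro-bearing carbon at nitrogen path, `C[N-:1][N+:8]#[C:2]C(F)(F)F.C[C:5](C)=[CH:7][N+](=O)[O-]>>C[N:1]1[N:8]=[C:2](C(F)(F)F)[C:5](C)(C)[C@H:7]1[N+](=O)[O-]`, C2-C5 and N1-C7 form. In the nitro-bearing carbon at carbon path, `C[N-:1][N+:8]#[C:2]C(F)(F)F.C[C:5](C)=[CH:7][N+](=O)[O-]>>C[N:1]1[N:8]=[C:2](C(F)(F)F)[C@@H:7]([N+](=O)[O-])[C:5]1(C)C`, C2-C7 and N1-C5 form. On either path the C5-C7 double bond drops to a single bond, and the C2-N8 triple bond drops to a double bond. Draw both products and you will count a five-membered ring in each.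

Three things are open. How far have the new bonds come at each transition state? What barrier does each path have? And do the two new bonds of a path keep pace with each other?

Take the pairing of N1 with C7. The calculation finds 2.21 Å for C2-C5 and 2.51 Å for N1-C7 at the transition state of the nitro-bearing carbon at nitrogen path. Turn now to the pairing of N1 with C5, where the optimised structure has 2.30 Å for C2-C7 and 2.41 Å for N1-C5 at the transition state of the nitro-bearing carbon at carbon path.

Lengths alone leave open how much bond has been made, and for that we need a second measure: by bond order is meant the Wiberg bond order in the IAO basis, at B3LYP-D3(BJ)/def2-SVP. With this measure in hand, the mean share of their change in bond order that the two forming bonds have made at the transition state of the nitro-bearing carbon at carbon path, 22%, and that at the transition state of the nitro-bearing carbon at nitrogen path, 24%, are about the same.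

Now the heights of the two barriers. Before any number comes the convention: the level is ωB97M-V/def2-TZVP//B3LYP-D3(BJ)/def2-SVP in the gas phase, the energies are given in electronic energy and a barrier is counted from the separated molecules, unless something else is named. Set side by side, going from the nitro-bearing carbon at carbon path to the nitro-bearing carbon at nitrogen path lowers the barrier in electronic energy above the separated molecules at ωB97M-V/def2-TZVP//B3LYP-D3(BJ)/def2-SVP in the gas phase by 1.9 kcal/mol, from 6.6 kcal/mol to 4.7 kcal/mol. The nitro-bearing carbon at nitrogen path is favoured over the nitro-bearing carbon at carbon path, of the paths computed.

What about the shape of the two transition states? Do the two new bonds of each path keep pace with each other? The synchronicity at the transition state of the nitro-bearing carbon at nitrogen path, 0.69, is smaller than that at the transition state of the nitro-bearing carbon at carbon path, 0.96. C2-C7 and N1-C5 are about equally far along at the transition state of the nitro-bearing carbon at carbon path. And where along the path do the saddle points stand? The transition state is early in both paths.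

The products come next, each with its ring closed. The reaction energy in electronic energy between the separate, relaxed molecules of the two sides at ωB97M-V/def2-TZVP//B3LYP-D3(BJ)/def2-SVP in the gas phase on the nitro-bearing carbon at carbon path, -72.0 kcal/mol, is higher than that on the nitro-bearing carbon at nitrogen path, -74.4 kcal/mol.

One last look at the barriers: the barrier in electronic energy above the separated molecules at B3LYP-D3(BJ)/def2-SVP in the gas phase on the nitro-bearing carbon at nitrogen path, -1.6 kcal/mol, is lower than that on the nitro-bearing carbon at carbon path, 1.5 kcal/mol.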